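Look at the drawing before you think about any energy. The first reaction, with its atom labels, is `c1coc([CH2:3][OH:8])n1.COC[CH:2]=[O:5]>>c1coc([CH:3]=[O:8])n1.COC[CH2:2][OH:5]`. On the left stands `[OH:8][CH2:3]c1ncco1`, the alcohol shared by both reactions: its ring carries C3, and C3 bears H3 and the hydroxyl group O8-H8. Its partner is the aldehyde `COC[CH:2]=[O:5]`, where C2 is double-bonded to O5 and carries a methoxymethyl group. Swap that aldehyde for `[O:5]=[CH:2]C1CC1` and C2 carries a cyclopropyl group; everything else in the drawing stays as it was.

Which bonds must change? H3 moves from C3 to C2, and H8 moves from O8 to O5. H3-C3 and O8-H8 break, H3-C2 and H8-O5 form, C3-O8 rises to a double bond and C2-O5 drops to a single bond. Where does the varied group sit? Directly on C2, an atom that gains a bond to the former H3. The oxygen of the methoxymethyl group stands one carbon away from C2, and the cyclopropyl ring is joined to C2 directly.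

What would you guess from this alone? The forecaster reasoned that the bent ring bonds of the cyclopropyl group would feed into the carbonyl. It reasoned that this would make C2 a weaker target for the incoming hydride, and it expected part of that conjugation to be lost on the way to the transition state. The forecaster argued that the ether oxygen would withdraw electron density through the linker and make C2 more receptive. The forecaster expected the methoxymethyl aldehyde to have the lower barrier, and it guessed a size for the gap.

Unless something else is named, an energy here is an electronic energy at ωB97M-V/def2-TZVP on geometries from B3LYP-D3(BJ)/def2-SVP in the gas phase and a barrier is counted from the separated molecules. The blind forecast that the methoxymethyl member would have the lower barrier holds: the barrier in electronic energy above the separated molecules at ωB97M-V/def2-TZVP//B3LYP-D3(BJ)/def2-SVP in the gas phase for the methoxymethyl member, 28.2 kcal/mol, is lower than that for the cyclopropyl member, 32.5 kcal/mol. As for the size of the gap, the blind forecast of 2.5 kcal/mol for the gap by which the methoxymethyl member would lie below the other, both barriers taken in electronic energy above the separated molecules at ωB97M-V/def2-TZVP//B3LYP-D3(BJ)/def2-SVP in the gas phase, came out 1.8 kcal/mol too small, which counts as a hit. In the calculation, the barrier in electronic energy above the separated molecules at ωB97M-V/def2-TZVP//B3LYP-D3(BJ)/def2-SVP in the gas phase of the cyclopropyl member lies 4.3 kcal/mol above that of the methoxymethyl member.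

What do the two transition states look like? By bond order is meant the Wiberg bond order in the IAO basis, by charge the IAO charge, at B3LYP-D3(BJ)/def2-SVP. Begin at the varied carbon: H3-C2 is the bond that forms there, and H3-C3 is the bond that H3 leaves. The two members are about the same in the H3-C2 distance, the H3-C3 distance, the charge on H3, the charge on C3, the charge on O8, the charge on H8, the charge on C2 and the charge on O5, all at the transition state.

Next come the two bonds of H8. At O5 the optimised structures have an H8-O5 distance of 1.20 Å at the transition state of the methoxymethyl member and an H8-O5 distance of 1.17 Å at the transition state of the cyclopropyl member. What about the other end of that hydrogen's path? O8-H8 at the transition state of the methoxymethyl member, 1.18 Å, is shorter than that bond at the transition state of the cyclopropyl member, 1.22 Å.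

How evenly do the bonds change in each member? The transition state is central in both members. At the transition state of the methoxymethyl member, H3-C2 and H8-O5 are about equally far along, and at the transition state of the methoxymethyl member, H3-C3 and H8-O5 are about equally far along. Now compare: H3-C2, H8-O5, H3-C3 and O8-H8 are about equally far along at the transition state of the cyclopropyl member.

Where does each step end? The reaction energy in electronic energy between the separate, relaxed molecules of the two sides at ωB97M-V/def2-TZVP//B3LYP-D3(BJ)/def2-SVP in the gas phase for the cyclopropyl member, 5.7 kcal/mol, is higher than that for the methoxymethyl member, -1.1 kcal/mol. A second pair of barriers closes the case: the barrier in electronic energy above the separated molecules at B3LYP-D3(BJ)/def2-SVP in the gas phase for the cyclopropyl member, 23.2 kcal/mol, is higher than that for the methoxymethyl member, 17.6 kcal/mol.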